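Two bonds have to be made in `C/[N+:6]([CH2-:7])=[CH:9]\[C:2](C)=O.COC[C:3]#[C:4]C>>COC[C:3]1=[C:4](C)[CH2:7][N:6](C)[C@@H:9]1[C:2](C)=O`, namely C9-C3 and C7-C4, and we find none that has to be broken outright. Among the bonds that stay, C3-C4 is drawn triple on the left and double on the right, and N6-C9 double on the left and single on the right, while C7-N6 and C9-C2 are drawn single on both sides. The step drawn here, read from left to right, is a 1,3-dipolar cycloaddition of an azomethine ylide to an alkyne.

Let us take the two partners in turn. In `C/[N+:6]([CH2-:7])=[CH:9]\[C:2](C)=O` N6 bears the formal plus charge and carries a methyl group, C7 is the methylene end with the formal minus charge, and C9 carries the carbonyl carbon C2, which holds a methyl group of its own. In `COC[C:3]#[C:4]C` the alkyne carbon C3 carries the methoxymethyl group and C4 a methyl group. C9 joins C3 and C7 joins C4, so a ring closes through N6. The ring of the product `COC[C:3]1=[C:4](C)[CH2:7][N:6](C)[C@@H:9]1[C:2](C)=O` has five atoms. On the right, C3 is bonded to C9 and C4 to C7, and the double bond between C3 and C4 lies inside the ring. C9 holds one hydrogen on both sides of the arrow, and on the right it is drawn as a stereocentre.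

We now walk the path from the reactant end toward the product end, with two conventions written in the corner of the board. Our first convention: the level is B3LYP-D3(BJ)/def2-SVP in the gas phase, the energies are given in electronic energy and a barrier is counted from the complex of the two partners, unless something else is named. Our second: by bond order is meant the Wiberg bond order in the IAO basis.

Our eyes go to the pairs C9 with C3 and C7 with C4. 2% into the stretch of the path in which the bonds change, the electronic energy at B3LYP-D3(BJ)/def2-SVP in the gas phase stands at 5.2 kcal/mol above the complex of the two partners; C9-C3 is 2.80 Å long (bond order 0.05), C7-C4 is 2.73 Å long (0.06).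

Where does the transition state lie? The transition state comes at 32% of the stretch of the path in which the bonds change. How far have the two forming bonds come there, counted by bond order? The two forming bonds have made 24% of their change in bond order at the transition state, on average: by that measure (under 40% early, over 60% late) it is early; where it lies on the way, in per cent of the stretch, is another measure. Along the path the bonds change in one stage.

How high is that saddle point? The climb comes out as a 9.4 kcal/mol barrier at B3LYP-D3(BJ)/def2-SVP in the gas phase, in electronic energy, above the complex of the two partners. Beside it stands a 10.7 kcal/mol barrier at ωB97M-V/def2-TZVP//B3LYP-D3(BJ)/def2-SVP in the gas phase, in electronic energy, above the complex of the two partners.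

On the far side of the saddle point we look again at C9 and C3, and at C7 and C4. 50% into the stretch of the path in which the bonds change, the electronic energy at B3LYP-D3(BJ)/def2-SVP in the gas phase stands at 3.2 kcal/mol above the complex of the two partners; C9-C3 is 2.34 Å long (bond order 0.41), C7-C4 is 1.93 Å long (0.63). At 50% of that stretch the path is not yet at its end: the energy there lies 63.9 kcal/mol above the minimum at the product end of the path. The calculation gives a reaction energy of -60.7 kcal/mol at B3LYP-D3(BJ)/def2-SVP in the gas phase, in electronic energy, between the minima at the two ends of the path.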